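For the step `FC(F)[C@@H:5]1[CH:6]=[CH:9][CH2:1][CH:2]=[CH:3]1>>FC(F)[c:5]1[cH:6][cH:9][cH:1][cH:2][cH:3]1.[H][H]`, where H5-H1 has to be made and H5-C5 and C1-H1 have to be broken, how does the step stand in its class? As drawn, from left to right, this step is a loss of dihydrogen from a cyclohexa-1,4-diene to an arene. The reactant `FC(F)[CH:5]1[CH:6]=[CH:9][CH2:1][CH:2]=[CH:3]1` is a six-membered carbon ring with two double bonds. These two are C6-C9 and C2-C3. C5 stands between C6 and C3, and it carries the difluoromethyl group and H5. C1 stands between C9 and C2, and it is a methylene carbon with H1 and a further hydrogen. C5 and C1 lie opposite each other, three ring bonds apart. The product side holds two molecules. One is the arene `FC(F)[c:5]1[cH:6][cH:9][cH:1][cH:2][cH:3]1`, a benzene ring with the difluoromethyl group on C5 and a hydrogen on each of the other five ring carbons. The other is dihydrogen `[H][H]`, made of H5 and H1. Each reaction energy is taken between the separate, relaxed molecules of the two sides; both levels are run on one set of geometries, from B3LYP-D3(BJ)/def2-SVP; all energies are electronic energies in the gas phase. For this step the calculation gives a reaction energy of -1.9 kcal/mol at B3LYP/def2-SVP and of -0.4 kcal/mol at B3LYP-D3(BJ)/def2-SVP; that is a shift of +1.5 kcal/mol. In this class, with 117 steps counted, the shift has its median at +1.3 kcal/mol; +1.2 kcal/mol to +1.9 kcal/mol holds eight of ten; this step, one of those counted, lies inside that span. With a further step of this class in hand, add 1.3 kcal/mol to its reaction energy at B3LYP/def2-SVP to estimate the one at B3LYP-D3(BJ)/def2-SVP; 0.6 kcal/mol is the margin, as far as that span reaches from the median; what the margin covers is the shift's spread among the counted steps, not the error of either level. For this step the rule yields -1.9 kcal/mol plus 1.3 kcal/mol, that is -0.6 kcal/mol, against -0.4 kcal/mol at B3LYP-D3(BJ)/def2-SVP, 0.2 kcal/mol away, inside the margin. This step's reaction energy is better taken from ωB97M-V/def2-TZVP, which on the same geometries gives +2.7 kcal/mol. In electronic energy the step is therefore uphill, not downhill.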